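The forecaster could see the drawing of the step and which bonds change, and it could see no number of the calculation: no energy, no length, no charge. The drawing is this: `[CH2:2]=[S+:5][O-:3].O=[N+]([O-])c1ccc([C:8]#[CH:7])cc1>>O=[N+]([O-])c1ccc([C:8]2=[CH:7][CH2:2][S:5][O:3]2)cc1`. As drawn, from left to right, this step is a 1,3-dipolar cycloaddition of a sulfine (a thiocarbonyl oxide) to an alkyne. Partner A is `[CH2:2]=[S+:5][O-:3]`, which bears C2, O3 and S5, and partner B is `[CH:7]#[C:8]c1ccc([N+](=O)[O-])cc1`, which bears C7 and C8.

Anyone can read the main features off that drawing. Partner A has C2 double-bonded to S5, with O3 on S5, a plus charge on sulfur and a minus charge on oxygen. Partner B has a triple bond between C7 and C8. C7 carries a hydrogen, and C8 carries a benzene ring with a nitro group on the opposite corner. Two bonds form, C2-C7 and O3-C8, and a five-membered ring closes. In that ring C2-S5 drops to a single bond, and C7-C8 ends up as a double bond with the nitro-bearing benzene ring on C8.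

The forecaster reasoned that C2 would be the nucleophilic end of partner A and that O3 would be the harder, less donating end. It reasoned that the nitro group would drain density from the triple bond and leave C7 as the electrophilic carbon. That should make C2 toward C7 the attractive pairing, and the forecaster expected O3-C8 to close mainly on the descent to the product. At the saddle point C2-C7 should therefore be distinctly the shorter of the two distances, and the forecaster guessed a figure for each.

For the energy, the forecaster thought that bending the straight triple bond would cost something. It reasoned that a reactive partner A and the lowered orbitals of partner B would keep that cost in check, and it guessed one figure for the climb from the complex of the two partners.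

The forecaster reasoned that the forming bonds would still be long and the ring still open at the saddle point, while the step should be strongly exothermic. It concluded that the transition state would be neither early nor late but central.

Now to the calculation, and to the geometry of the saddle point, which carries a single imaginary frequency of 435i cm-1. On the carbon-carbon side, the new bond comes in at C2-C7 at 1.50 Å at the product end of the path, and the saddle point has C2-C7 at 2.06 Å at the transition state. The forecast of 2.20 Å for C2-C7 is 0.14 Å longer than the calculated value and counts as a hit. The carbon-oxygen side of the ring comes in at O3-C8 at 1.36 Å at the product end of the path, and the saddle point has O3-C8 at 2.63 Å at the transition state. The forecast of 2.50 Å for O3-C8 is 0.13 Å shorter than the calculated value and counts as a hit.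

That leaves the climb itself. Energies are given in electronic energy at ωB97X-D/def2-TZVP//B3LYP-D3(BJ)/def2-SVP in the gas phase, unless something else is named, and a barrier is counted from the complex of the two partners. The barrier in electronic energy above the complex of the two partners in the gas phase, always with the saddle point and the minima on both sides as optimised at B3LYP-D3(BJ)/def2-SVP, comes to 15.8 kcal/mol at B3LYP-D3(BJ)/def2-SVP, 22.4 kcal/mol at M06-2X/def2-TZVP, 17.4 kcal/mol at PBE0-D3(BJ)/def2-TZVP, 23.8 kcal/mol at ωB97M-V/def2-TZVP and 23.5 kcal/mol at ωB97X-D/def2-TZVP. The blind forecast of 17.0 kcal/mol for the barrier in electronic energy above the complex of the two partners at ωB97X-D/def2-TZVP//B3LYP-D3(BJ)/def2-SVP in the gas phase lies 6.5 kcal/mol under the calculated value.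

What do the two partners pay at the saddle point? The electronic distortion energy of partner A at B3LYP-D3(BJ)/def2-SVP in the gas phase, 10.2 kcal/mol, is larger than that of partner B, 7.2 kcal/mol. Against that cost stands an electronic interaction energy of -8.5 kcal/mol between the two distorted partners at the transition state at B3LYP-D3(BJ)/def2-SVP in the gas phase.

The orbitals of the two molecules come next. Partner A brings the HOMO of partner A at -7.3 eV at B3LYP-D3(BJ)/def2-SVP and the LUMO of partner A at -2.3 eV at B3LYP-D3(BJ)/def2-SVP. Partner B brings the HOMO of partner B at -7.3 eV at B3LYP-D3(BJ)/def2-SVP and the LUMO of partner B at -2.8 eV at B3LYP-D3(BJ)/def2-SVP. Between the two, the gap from the HOMO of partner B to the LUMO of partner A at B3LYP-D3(BJ)/def2-SVP, 5.0 eV, is larger than the gap from the HOMO of partner A to the LUMO of partner B at B3LYP-D3(BJ)/def2-SVP, 4.4 eV.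

A chemist will also ask what the medium does. Going from the gas phase to the SMD (solvation model based on density) continuum model of acetonitrile at B3LYP-D3(BJ)/def2-SVP, in electronic energy, moves the barrier, counted from the separated molecules, by 0.5 kcal/mol, which counts as about the same. Going from the gas phase to the SMD (solvation model based on density) continuum model of toluene at B3LYP-D3(BJ)/def2-SVP, in electronic energy, moves the barrier, counted from the separated molecules, by 0.3 kcal/mol, which counts as about the same. Over the whole step, from one end to the other, the calculation has a reaction energy of -48.7 kcal/mol in electronic energy between the minima at the two ends of the path at ωB97X-D/def2-TZVP//B3LYP-D3(BJ)/def2-SVP in the gas phase.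

The last question is the look of the saddle point. For this, the bond orders are of Wiberg's kind, in the IAO basis and the charges are IAO charges, at B3LYP-D3(BJ)/def2-SVP. The two new links stand with C2-C7 with a bond order of 0.42 at the transition state and O3-C8 with a bond order of 0.15. The bonds the partners brought along carry C2-S5 with a bond order of 1.34, C7-C8 with a bond order of 2.45 and S5-O3 with a bond order of 1.23. The path runs in one stage, and along the path C2-C7 changes before O3-C8. In the motion across the saddle point, C2-C7 makes up 94% of the stretching of the two forming bonds in the imaginary mode. C2-C7 has made 40% of its change in bond order at the transition state, and O3-C8 has made 14% of its change in bond order. On average the two forming bonds stand at 27% of their change in bond order. The blind forecast that the transition state would be central does not hold: this is an early transition state.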